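Look at the drawing, and name by their labels the bonds that have to be made and broken: `[H]/N=[C:8](\C[CH:1]=[O:4])[C:9](=O)[OH:7]>>[H]/N=[C:8]1\C[CH:1]1[OH:4].O=[C:9]=[O:7]`. A class here gathers steps in which the same bonds change; in this step a carbon-carbon bond forms, a hydrogen-oxygen bond forms, a carbon-carbon bond breaks, a hydrogen-oxygen bond breaks, a carbon-oxygen single bond becomes a double bond and a carbon-oxygen double bond becomes a single bond; its fellow members are steps that start from one molecule, from two public data sets, recomputed here. In the steps of one class the same bonds change and the same ones share an atom; the members have at most 10 non-hydrogen atoms.

What do you have on the left? One open chain of four carbons. At one end stands a carboxylic acid group: C9 bears a doubly bonded oxygen and O7, and O7 bears H7. C9 is joined to C8, the imine carbon, whose nitrogen carries one hydrogen. C8 is also joined to an unlabelled methylene carbon, and that carbon to C1, the aldehyde carbon, which bears one hydrogen and is doubly bonded to O4.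

Which bonds go? C9-C8 breaks, and O7-H7 breaks. Which are new? C8-C1 forms, and O4-H7 forms. And the bonds between carbon and oxygen? C1-O4 drops to a single bond, while C9-O7 rises to a double bond. Where do these changes meet? At the saddle point, the reacting atoms C8, C1, O4, H7, O7 and C9 form a ring of six atoms.

What do you get on the right? Two molecules. One is carbon dioxide, made of C9, O7 and the second oxygen of the acid group. The other has a new three-membered carbon ring, closed by C8-C1, and C1 now bears a hydroxyl group, O4 with the former H7.

Measured from the minimum at the reactant end of the path, the two barriers share one level, B3LYP-D3(BJ)/def2-SVP, which also gave geometries and harmonic frequencies; the gas counts as ideal, 1 atm, 298.15 K; in this class one molecule passes through the saddle point. The Gibbs free energy of activation is the electronic barrier plus the changes in zero-point energy and thermal enthalpy, plus the entropy term, which is minus the temperature times the change in entropy. This step's barrier: 68.2 kcal/mol in electronic energy, 64.4 kcal/mol in free energy; the correction is -3.8 kcal/mol. -2.6 kcal/mol is the median correction over 162 of the class's steps, and -4.0 kcal/mol to -1.5 kcal/mol holds four in five of them; the step told here lies inside that range. With only the electronic barrier of a further step in hand: take off 2.6 kcal/mol, keep 1.4 kcal/mol as margin; at least four of five counted steps lay inside. 68.2 kcal/mol less 2.6 kcal/mol leaves 65.6 kcal/mol; computed: 64.4 kcal/mol; the gap, 1.2 kcal/mol, lies inside the margin.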